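`N1(CCN([C@@H](C)C1)C[C@@H](O)Cn1cc(n[c:9]1[Cl:1])[N+]([O-])=O)c1c(c2n(CC)cc(c(=O)c2cc1F)C(=O)O)F.C(C[NH2:6])C`

Begin with the drawing and keep your eye on C9: `N1(CCN([C@@H](C)C1)C[C@@H](O)Cn1cc(n[c:9]1[Cl:1])[N+]([O-])=O)c1c(c2n(CC)cc(c(=O)c2cc1F)C(=O)O)F.C(C[NH2:6])C>>[O-][N+](=O)c1cn(C[C@@H](CN2[C@H](CN(c3c(c4c(cc3F)c(c(C(=O)O)cn4CC)=O)F)CC2)C)O)[c:9](n1)[NH2+:6]CCC.[Cl-:1]`. What sits around that atom? C9 bears Cl1 and lies between the two nitrogens of a ring in the substrate. One of those nitrogens carries the methylene group of a side chain. The other has no substituent, and its second neighbour in the ring bears the nitro group. And the propylamine? Its N6 carries two hydrogens and a propyl chain. The drawing shows an attack of a neutral amine at a chlorine-bearing heteroaryl carbon. What has to change? C9-N6 forms and C9-Cl1 breaks. In the product N6 has a positive formal charge and two hydrogens, and chloride stands as a separate anion.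

Two questions are open. How high is the saddle point between these two sides? And when somebody quotes that height, what kind of energy and what zero stand behind it?

Take the convention now: here, counting starts at the separate molecules, in gas-phase electronic energy, save where noted. The neural network potential OrbMol v2 supplied geometries and energies. In the calculation, this step has a barrier of 21.1 kcal/mol above the separated molecules, in electronic energy. The path was traced from one starting conformer.

Is that the whole answer? Go on to the next kind of energy you have here, free energy with its low modes treated after Grimme. In that treatment each vibration's entropy lies between that of a harmonic oscillator and that of a free rotor, and the softer the vibration, the closer it comes to the rotor, while zero-point energy and enthalpy stay harmonic. The barrier measured from the separate molecules goes up by 15.6 kcal/mol once free energy (298 K and 1 atm, Grimme's treatment of low modes) replaces electronic energy. You now read a barrier of 36.7 kcal/mol above the separated molecules, in free energy.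

Now change the zero. What does the same saddle point show when you count from elsewhere? You find a barrier of 35.8 kcal/mol above the complex of the two partners, in electronic energy. The electronic barrier is 14.7 kcal/mol higher from the complex of the two partners than from the separate molecules. Beside it stands a barrier of 37.2 kcal/mol above the complex of both partners, in free energy.

Where does the step lead? The calculation reports a reaction energy that comes to -10.0 kcal/mol between the minima at either end, where the products lie together as an ion pair (from the complex, not from the isolated molecules), in electronic energy. The potential was fitted to ωB97M-V with def2-TZVPD. The energy of the saddle point was lowered by three tenths of a kcal/mol, a shift fitted to DFT on like steps.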